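Read off the drawn structures, `CS[c:1]1[cH:8][cH:4][cH:2]o1` is a five-membered ring with one oxygen, and its carbon C1 bears a methylthio group while C2 at the other side of the oxygen bears only hydrogen. The partner `N#C/[CH:6]=[CH:3]\C#N` is an alkene in which C6 and C3 each carry a cyano group. In the product `CS[C@@:1]12[CH:8]=[CH:4][C@@H:2](O1)[C@H:3](C#N)[C@@H:6]2C#N` the bonds C1-C6 and C2-C3 are new bonds. The reacting atoms form a ring of six at the endo transition state.

What would one expect from this alone? The forecaster reasoned that the ring gives up its cyclic stabilisation and that the reaction energy should therefore be negative by a limited amount only. It thought that the two cyano groups make the alkene poor in electrons and that this should pair with an oxygen-containing diene to keep the barrier down. The forecaster argued that the lone pairs of the methylthio group should bring the barrier down further.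

How high is the barrier? For everything below, the level is ωB97M-V/def2-TZVP//B3LYP-D3(BJ)/def2-SVP in the gas phase and the energies are given in electronic energy, unless something else is named; a barrier is counted from the separated molecules. At the saddle point the calculation finds a 13.3 kcal/mol barrier in electronic energy above the separated molecules at ωB97M-V/def2-TZVP//B3LYP-D3(BJ)/def2-SVP in the gas phase. On that number, the blind forecast of 16.0 kcal/mol for the barrier in electronic energy above the separated molecules at ωB97M-V/def2-TZVP//B3LYP-D3(BJ)/def2-SVP in the gas phase was 2.7 kcal/mol too high. For the product side the result is a reaction energy of -16.6 kcal/mol in electronic energy between the separate, relaxed molecules of the two sides at ωB97M-V/def2-TZVP//B3LYP-D3(BJ)/def2-SVP in the gas phase. The blind forecast of -13.0 kcal/mol for the reaction energy in electronic energy between the separate, relaxed molecules of the two sides at ωB97M-V/def2-TZVP//B3LYP-D3(BJ)/def2-SVP in the gas phase was 3.6 kcal/mol too high.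

What does the kind of energy do to the figure? With the vibrations included, going from electronic energy to electronic energy with zero-point energy at B3LYP-D3(BJ)/def2-SVP in the gas phase raises the barrier, counted from the separated molecules, by 1.1 kcal/mol. Next, going from electronic energy to enthalpy at B3LYP-D3(BJ)/def2-SVP in the gas phase moves the barrier, counted from the separated molecules, by 0.5 kcal/mol, which counts as about the same. The free energy gives a 27.7 kcal/mol barrier in free energy (harmonic, 1 atm) above the separated molecules at ωB97M-V/def2-TZVP//B3LYP-D3(BJ)/def2-SVP in the gas phase.

What does the treatment of low modes after Grimme change? In it each vibration's entropy lies between that of a harmonic oscillator and that of a free rotor, nearer to the rotor the softer the vibration, while zero-point energy and enthalpy stay harmonic. With it the same saddle point has a 28.1 kcal/mol barrier in free energy (low modes after Grimme, 1 atm) above the separated molecules at ωB97M-V/def2-TZVP//B3LYP-D3(BJ)/def2-SVP in the gas phase.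

And the standard state? The harmonic treatment then yields a 25.8 kcal/mol barrier in free energy (harmonic, 1 M) above the separated molecules at ωB97M-V/def2-TZVP//B3LYP-D3(BJ)/def2-SVP in the gas phase.

From where is the count taken? The two molecules can form a complex, and from there the climb is a 22.1 kcal/mol barrier in electronic energy above the complex of the two partners at ωB97M-V/def2-TZVP//B3LYP-D3(BJ)/def2-SVP in the gas phase.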